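Let us put the reaction on the board: `O([C@H]1CN(C(=O)C1)Cc1ccccc1)[C@@H]1[C@H]([C@H]([C@H]([OH:6])[C@@H](CO)O1)O)O.C[C:3]([n+:1]1cn(C)cc1)=O.[O-:7][C:8](=O)C(C)C>>[C:3]([O:6][C@H]1[C@H](O)[C@@H]([C@H](O[C@@H]1CO)O[C@H]1CN(Cc2ccccc2)C(C1)=O)O)(=O)C.[C:8](C(C)C)(=O)[OH:7].c1c[n:1]cn1C`.

The forecaster thought the acetyl carbon C3 highly electrophilic because the attached nitrogen N1 bore positive charge. The forecaster was given the structures, the bonds that change, the method and the questions, but no number. The forecaster expected the reactants to lie as a tightly bound ion pair. The forecaster pictured the isobutyrate close to the cationic ring and polarising the O6 hydroxyl. The electrophilic carbon and the polarised hydroxyl should bring the barrier down. The strongly stabilised ion pair would have to reorganise, and the secondary hydroxyl would be moderately hindered by its neighbours; both should push the barrier up. The forecaster reasoned that charge separation should not grow, since the carboxylate would lose its charge to the proton and the cation would lose its charge by expelling neutral imidazole. From these points the forecaster inferred one figure for the barrier.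

For the transition state the forecaster pictured a compressed tetrahedral arrangement at C3. The forecaster expected the proton to be largely moved toward O7, so that O6 would behave like an alkoxide. Imidazole should be an excellent leaving group, so C3-N1 should be clearly stretched beyond its normal length. The forecaster reasoned that a strong nucleophile and a good leaving group would give a balanced and compact transition state. O6-C3 should then be partly formed.

In kind, the step is an acyl transfer from an acyl imidazolium ion to an alcohol, with a carboxylate taking the proton.

On the board, O6-C3 forms and H6-O7 forms, while C3-N1 breaks and O6-H6 breaks. In the products the acetyl group sits on O6, the former H6 sits on O7, and the ring that holds N1 is neutral.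

Behind the geometries and energies stands OrbMol v2, which is a neural network potential. The potential imitates ωB97M-V with def2-TZVPD. Every electronic energy carries a correction from a small network taught on similar steps at the potential's target DFT level.

Barriers count from the minimum at the start of the path, as gas-phase electronic energy; in that minimum the molecules lie together as one complex.

Taking the energetics now, the whole step comes with a -15.6 kcal/mol reaction energy between the path's two minima, where the products remain together as one complex. And how high is the saddle point? The calculation returns a barrier that comes to 5.9 kcal/mol. The blind forecast of 12.0 kcal/mol for the barrier was 6.1 kcal/mol too high. The start is one located arrangement of the partners, in one conformer, which need not be the lowest.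

Where does the proton sit? The reactant has an O6-H6 separation of 1.01 Å in the path's first minimum. The saddle point has O6-H6 at 1.20 Å in the transition structure and an H6-O7 distance of 1.21 Å at the saddle. In the product we find H6-O7 measuring 0.98 Å at the path's end.

Bond orders are Wiberg's, by GFN2-xTB. At the saddle point we have a bond order of 0.38 for O6-H6 at the saddle point and a bond order of 0.43 for H6-O7, along with a bond order of 1.36 for C8-O7 in the carboxylate. By both distance and bond order, the proton has moved less far toward O7 than the forecaster expected.

Now we look at the acetyl carbon, and at the new bond from O6. The computed saddle point has O6-C3 of length 1.92 Å. The guess of 1.75 Å for O6-C3 proved 0.17 Å too short. Alongside that distance we note a bond order of 0.33 for O6-C3. The product has an O6-C3 separation of 1.37 Å at the product end.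

That brings us to the bond to N1. In the reactant we see a C3-N1 distance of 1.45 Å at the path's start. The saddle point shows a bond order of 0.85 for C3-N1 in the transition structure and a C3-N1 distance of 1.50 Å in the transition structure. The forecast of 1.80 Å for C3-N1 proved 0.30 Å too long. Zero-point energy is not part of the electronic energies, while a hydrogen moves in this step. The drawing leaves out a hydrogen bond from a hydroxyl hydrogen that stays on its atom to an oxygen (one bond from C8), present at all three points. A hydrogen bond that is not drawn joins another hydroxyl hydrogen that stays on its atom to a carbonyl oxygen (one bond from C3) at all three points. At the end of this path the imidazole has left the carbon; a shallow tetrahedral adduct on the way is not ruled out at the reference level.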